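Step to work through: `C[n:2]1[n:7][n:4][c:9](-c2ccc(C3CC3)cc2)[n:3]1>>C[N-:2][N+:3]#[C:9]c1ccc(C2CC2)cc1.[N:7]#[N:4]`. The forecaster's first thought on seeing the structures was that the ring would fall apart through a single transition state, with both bonds going in one move. The step drawn here, read from left to right, is a loss of dinitrogen from a 2,5-disubstituted tetrazole to a nitrile imine.

First, what the drawing gives. The ring has five atoms: N2, N7, N4, C9 and N3, so four nitrogens and one carbon. N2 carries the methyl group. C9 carries a phenyl ring, and that phenyl ring has a cyclopropyl group at its para position. The bonds C9-N4 and N2-N7 break. N7 and N4 leave as dinitrogen, drawn with a triple bond. What stays behind is a chain of N2, N3 and C9. In it N2 has a negative formal charge, N3 has a positive one, and C9-N3 is drawn as a triple bond.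

Now the forecaster's route to a barrier. The forecaster reasoned that the special stabilisation of the five-membered ring would be lost on the way. It argued that the nitrile imine should be a high-energy dipole and that the fragments would not be strongly stabilised. The forecaster expected the aryl group on C9 to take off some of the cost by conjugation, and the remote cyclopropyl group should scarcely matter. The forecaster inferred one figure for the barrier from these costs.

Next, its picture of the geometry. The forecaster pictured both breaking bonds stretched from their ring values. The forecaster reasoned that the aryl group should stabilise the carbon end, so C9-N4 should be the longer of the two. The forecaster judged both bonds to be broken to a like degree and the step to be moderately uphill, and it concluded that the transition state should be central.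

On to the calculation. Convention for these notes: unless something else is named, an energy here is an electronic energy at ωB97M-V/def2-TZVP on geometries from B3LYP-D3(BJ)/def2-SVP in the gas phase, and a barrier is counted from the minimum at the reactant end of the path. The path runs in one stage.

How high is the climb? The calculation gives a barrier in electronic energy above the minimum at the reactant end of the path at ωB97M-V/def2-TZVP//B3LYP-D3(BJ)/def2-SVP in the gas phase that comes to 51.5 kcal/mol. The blind forecast of 42.0 kcal/mol for the barrier in electronic energy above the minimum at the reactant end of the path at ωB97M-V/def2-TZVP//B3LYP-D3(BJ)/def2-SVP in the gas phase was 9.5 kcal/mol too low. Between the two ends of the step, the calculation has a reaction energy in electronic energy between the minima at the two ends of the path at ωB97M-V/def2-TZVP//B3LYP-D3(BJ)/def2-SVP in the gas phase that comes to 26.6 kcal/mol.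

Geometry next, one bond at a time, carbon-nitrogen bond to begin with. The optimised structures have C9-N4 at 1.36 Å at the reactant end of the path and C9-N4 at 1.83 Å at the transition state. The forecast of 2.05 Å for C9-N4 was 0.22 Å too long. Now the nitrogen-nitrogen bond in the ring, where the computed structures show N2-N7 at 1.33 Å at the reactant end of the path and N2-N7 at 2.14 Å at the transition state. The forecast of 1.90 Å for N2-N7 was 0.24 Å too short.

Then the electronic side of the same structures. For the definitions: by bond order is meant the Wiberg bond order in the IAO basis, by charge the IAO charge, at B3LYP-D3(BJ)/def2-SVP. Charges go atom by atom, each beside its starting value. The methylated nitrogen carries a charge of 0.15 e on N2 at the reactant end of the path and then a charge of -0.17 e on N2 at the transition state. The ring carbon shows a charge of 0.17 e on C9 at the reactant end of the path and then a charge of 0.10 e on C9 at the transition state. In the departing pair, one atom has a charge of -0.10 e on N7 at the reactant end of the path and then a charge of -0.06 e on N7 at the transition state. Its partner has a charge of -0.22 e on N4 at the reactant end of the path and then a charge of -0.07 e on N4 at the transition state.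

How far has each bond gone? The two bonds headed for triple bonds show a bond order of 1.86 for C9-N3 and a bond order of 2.51 for N7-N4. The two breaking bonds show a bond order of 0.50 for C9-N4 and a bond order of 0.34 for N2-N7. C9-N4 has made 63% of its change in bond order, and N2-N7 has made 74% of its change in bond order. On average the two breaking bonds stand at 68% of their change in bond order, and the calculation reports a synchronicity of 0.92 at the transition state.

Final item, the overall look of the transition state. The blind forecast that the transition state would be central does not hold: the transition state is late.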